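Student: Which bonds have to be made and broken in `COC(=O)[c:9]1c(=O)o[cH:8][cH:2][cH:3]1.C[C:5](C=O)=[CH2:1]>>COC(=O)[C@@:9]12C(=O)O[C@@H:8]([CH:2]=[CH:3]1)[C@@:5](C)(C=O)[CH2:1]2`?

Tutor: Two bonds have to be made, C9-C1 and C8-C5, and three drawn double bonds are affected: C9-C3, C2-C8 and C1-C5 each drops to a single bond. As drawn, from left to right, this step is a Diels-Alder reaction of a 2-pyrone with an alkene. Take the left side of the arrow, with `COC(=O)[c:9]1[cH:3][cH:2][cH:8]oc1=O` as the first molecule. It is a six-membered cyclic ester, whose ring holds one oxygen with a carbonyl carbon beside it. A methyl ester group stands on the ring carbon next to that carbonyl, and this carbon is C9. At the far end of the reacting stretch of the ring lies C8, which bears one hydrogen and the ring oxygen. The second molecule, `[CH2:1]=[C:5](C)C=O`, has its reacting atoms in C1-C5. C1 is a methylene end, and C5 bears a methyl group and an aldehyde group. The drawing pairs the ends in one way: the ester-bearing C9 bonds to the methylene end C1, and C8 bonds to C5, the carbon with the methyl and aldehyde groups. Between the two old double bonds of the ring, C3-C2 rises to a double bond. The right side of the arrow holds one molecule, the bicyclic lactone `COC(=O)[C@:9]12[CH:3]=[CH:2][C@H:8](OC1=O)[C@@:5](C)(C=O)[CH2:1]2`. C9 and C8 are its bridgeheads, and the drawing gives C9, C8 and C5 each a defined stereocentre.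

The class is one in which two molecules become one; everything here is at B3LYP-D3(BJ)/def2-SVP in the gas phase, the geometries and harmonic frequencies too; a reaction energy here is the product side's energy less the reactant side's, taken between the separate, relaxed molecules of the two sides; free energies are for ideal gases at 298.15 K, each species at 1 atm. The correction of this step is +18.6 kcal/mol: its reaction energy is -20.4 kcal/mol in electronic energy and -1.8 kcal/mol in free energy. Two molecules end as one, so free motion has turned into vibration: the entropy term alone comes to +15.7 kcal/mol; beside the entropy term stands +2.9 kcal/mol of zero-point energy and thermal enthalpy. Taking every class together, over 22,021 computed steps in which two molecules become one, none larger than 28 non-hydrogen atoms, the corrections have their median at +18.1 kcal/mol; +16.1 kcal/mol to +19.7 kcal/mol holds four in five; without a class to go by, the estimate is the electronic reaction energy plus 18.1 kcal/mol, give or take 2.0 kcal/mol. The margin is too narrow for some kinds of joining, though, whose correction is only about 15 kcal/mol. Set apart as this class, 317 counted steps show a median correction of +18.8 kcal/mol, with +18.1 kcal/mol to +19.5 kcal/mol for four in five; the step told here stands inside that range. The class's rule gives a further step's reaction energy in free energy as its electronic reaction energy plus 18.8 kcal/mol, give or take 0.7 kcal/mol, as far as that range reaches from the median; the two margins come from how far the corrections scatter; the error of the level itself is in neither. For this step the count of molecules alone leads to -2.3 kcal/mol, the calculation to -1.8 kcal/mol: a gap of 0.5 kcal/mol, inside the count's margin of 2.0 kcal/mol. By the class's median, -20.4 kcal/mol plus 18.8 kcal/mol, the estimate for this step is -1.6 kcal/mol: a gap of 0.2 kcal/mol to the computed -1.8 kcal/mol, inside the class's margin of 0.7 kcal/mol; on this step the class's rule is the closer of the two.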